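Which bonds have to be made and broken to get from one side to the other in `Cl[C:2]1=[CH:5][CH:9]=[CH:8]C1.COC(=O)[C:7](Br)=[CH2:4]>>COC(=O)[C@@:7]1(Br)[C@@:2]2(Cl)C[C@H:8]([CH:9]=[CH:5]2)[CH2:4]1`?

The bonds to make are C2-C7 and C8-C4, and each one joins a carbon of the ring to a carbon of the alkene.

The step drawn here, read from left to right, is a Diels-Alder reaction.

On the left stands `Cl[C:2]1=[CH:5][CH:9]=[CH:8]C1`, a five-membered carbon ring with double bonds at C2-C5 and C9-C8 and a chlorine on C2; its remaining ring atom is an unlabelled methylene that links C2 and C8. Its partner, `[CH2:4]=[C:7](Br)C(=O)OC`, is an alkene whose C7 carries a bromine and a methyl ester group and whose C4 is a methylene end. On the right stands `COC(=O)[C@]1(Br)C[C@H]2C=C[C@]1(Cl)C2`, a single molecule built from both partners.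

C2-C7 closes between the carbon bearing chlorine and the carbon bearing bromine, and C8-C4 closes between the ring carbon C8, which carries one hydrogen, and the methylene end C4. As for breaking, no pair of atoms comes apart entirely. C2-C5 drops to a single bond, C9-C8 drops to a single bond and C7-C4 drops to a single bond, while C5-C9 rises to a double bond. The new six-membered ring runs through C2, C7, C4, C8, C9 and C5, with the unlabelled methylene bridging C2 and C8. The product is drawn with defined stereochemistry at C2, C7 and C8.

Both levels are run on one set of geometries, from B3LYP-D3(BJ)/def2-SVP; the comparison is of electronic energies in the gas phase; reaction energies are differences between the separate, relaxed molecules of the two sides. At M06-2X/def2-TZVP this step's reaction energy is -26.4 kcal/mol; at ωB97M-V/def2-TZVP it is -30.6 kcal/mol: the reaction energy shifts by -4.2 kcal/mol. Over 4,069 counted steps of this class, the same change of level shifts the reaction energy by -2.7 kcal/mol in the median, by -4.1 kcal/mol to -1.8 kcal/mol in eight of ten; this step, one of those counted, lies under that span. As to a further step of the class, take 2.7 kcal/mol off the value at M06-2X/def2-TZVP, and the result estimates its reaction energy at ωB97M-V/def2-TZVP, with a margin of 1.4 kcal/mol, that span's farthest reach from its median; it is the shift's spread that the margin measures: how near either level comes to the true value is another matter. Applied to this step, the rule turns -26.4 kcal/mol into -29.1 kcal/mol (less 2.7 kcal/mol), where ωB97M-V/def2-TZVP gives -30.6 kcal/mol, a gap of 1.5 kcal/mol, outside the margin.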